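I look at the step as drawn: `CC(=O)N(C)C[CH2:4][C:7](=O)[CH:6]=[N+:9]=[N-:3]>>CC(=O)N(C)C[CH2:4][CH:6]=[C:7]=O.[N:9]#[N:3]`. C4-C6 forms. C4-C7 breaks. C6-N9 breaks. C7-C6 rises to a double bond, and N9-N3 rises to a triple bond. So the carbon C4 changes its partner from C7 to C6, and N9 and N3 leave as a separate molecule. As drawn, from left to right, this step is a Wolff rearrangement.

Now I write down what is open. How high is the saddle point on this path? What happens to that height when I change the kind of energy? From where do I count it? Where does the step end?

I need a convention in place. Unless the sentence names something else, read every energy as electronic energy at ωB97M-V/def2-TZVP on geometries from B3LYP-D3(BJ)/def2-SVP in the gas phase and every barrier as measured from the reactant at its lowest located minimum. I take the bare electronic energy as my base. The calculation gives a 34.4 kcal/mol barrier in electronic energy above the reactant at its lowest located minimum at ωB97M-V/def2-TZVP//B3LYP-D3(BJ)/def2-SVP in the gas phase.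

I go through the kinds of energy one at a time, and zero-point energy comes up next. The step then carries a 31.1 kcal/mol barrier in electronic energy with zero-point energy above the reactant at its lowest located minimum at ωB97M-V/def2-TZVP//B3LYP-D3(BJ)/def2-SVP in the gas phase. I take one more look at this move from the geometry side. The barrier, counted from the reactant at its lowest located minimum, falls by 3.3 kcal/mol when electronic energy with zero-point energy takes the place of electronic energy at B3LYP-D3(BJ)/def2-SVP in the gas phase.

Enthalpy is my next stop. Here the saddle point stands at a 31.6 kcal/mol barrier in enthalpy above the reactant at its lowest located minimum at ωB97M-V/def2-TZVP//B3LYP-D3(BJ)/def2-SVP in the gas phase.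

I turn to the quantity that enters the rate constant: the reversible work of carrying a mole of reactant to the saddle point at fixed temperature and pressure. I begin with the harmonic treatment, where the step has a 30.8 kcal/mol barrier in free energy (harmonic, 1 atm) above the reactant at its lowest located minimum at ωB97M-V/def2-TZVP//B3LYP-D3(BJ)/def2-SVP in the gas phase. I change the treatment of the low modes next. The step now shows a 30.8 kcal/mol barrier in free energy (low modes after Grimme, 1 atm) above the reactant at its lowest located minimum at ωB97M-V/def2-TZVP//B3LYP-D3(BJ)/def2-SVP in the gas phase. The standard state is the last thing I change. That leaves a 30.8 kcal/mol barrier in free energy (low modes after Grimme, 1 M) above the reactant at its lowest located minimum at ωB97M-V/def2-TZVP//B3LYP-D3(BJ)/def2-SVP in the gas phase.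

Next, the starting point of the count. There is one reactant molecule here, with no second partner and no complex of two. The path has a minimum of its own at the reactant end, and I can count from there as well. From that minimum, the calculation has a 34.4 kcal/mol barrier in electronic energy above the minimum at the reactant end of the path at ωB97M-V/def2-TZVP//B3LYP-D3(BJ)/def2-SVP in the gas phase.

Last, I ask where the step leads. The step has a reaction energy that comes to -30.8 kcal/mol in electronic energy between the minima at the two ends of the path at ωB97M-V/def2-TZVP//B3LYP-D3(BJ)/def2-SVP in the gas phase. It also has a reaction energy that comes to -20.8 kcal/mol in electronic energy between the minima at the two ends of the path at B3LYP-D3(BJ)/def2-SVP in the gas phase.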